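The forecaster thought first of a ring closure on seeing `C[C:5]([CH:1]=[CH2:7])=[C:9](N)N` beside `C[C:5]1=[CH:1][CH2:7][C:9]1(N)N`. What can be read from the drawings alone? The chain runs C7, C1, C5, C9, with a methyl group on C5 and two amino groups on C9. In the product the two ends are joined, so a ring of four atoms has closed. C9-C7 forms. C9-C5 drops to a single bond, C5-C1 rises to a double bond, and C1-C7 drops to a single bond. C9 ends with four single bonds, two of them to nitrogen.

What would one need to know to estimate the climb? The forecaster reasoned that the small ring should be costly and that one of the two conjugated double bonds would be given up. It reasoned further that the lone pairs on the two nitrogen atoms should lose their conjugation with the chain once C9 becomes saturated. The product was therefore expected to lie above the reactant, and the barrier was expected to be high for a reaction of this kind. The forecaster thought the methyl group would count for little. It reasoned that the polarization of the two ends by the nitrogen lone pairs would not make up for these costs. From the expected rise in energy the forecaster concluded that the transition state should look like the product and should come late on the path. The new bond was expected to be still long at that point but already clearly engaged.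

Now the calculation, question by question. How many events does the path hold? As for its shape, the path has a single stage, and the saddle point carries a single imaginary frequency of 504i cm-1. How close have the two ends come? The calculation gives C9-C7 at 2.18 Å at the transition state, to be set beside C9-C7 at 1.59 Å at the product end of the path.

A distance alone does not tell how much of a bond is there, and a convention is needed: by bond order is meant the Wiberg bond order in the IAO basis, by charge the IAO charge, at B3LYP-D3(BJ)/def2-SVP. The calculation then gives a bond order of 0.49 for C9-C7 at the transition state, and C9-C7 has made 49% of its change in bond order. What of the other three bonds of the ring? At the same point it finds a bond order of 1.11 for C9-C5, a bond order of 1.63 for C5-C1 and a bond order of 1.29 for C1-C7. Are the two ends polarized? The calculation puts a charge of 0.23 e on C9 at the reactant end of the path and a charge of -0.35 e on C7. At the saddle point it puts a charge of 0.26 e on C9 at the transition state and a charge of -0.40 e on C7.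

Only now does the energy come in, and its terms have to be fixed: the level is ωB97M-V/def2-TZVP//B3LYP-D3(BJ)/def2-SVP in the gas phase and the energies are given in electronic energy, unless something else is named; a barrier is counted from the minimum at the reactant end of the path. How high is the saddle point, and does the answer depend on the functional? The calculation says that on this one geometry the barrier in electronic energy above the minimum at the reactant end of the path in the gas phase comes to 43.1 kcal/mol at B3LYP-D3(BJ)/def2-SVP, 44.7 kcal/mol at M06-2X/def2-TZVP and 43.0 kcal/mol at ωB97M-V/def2-TZVP. Where does the product lie? For the whole step the calculation gives a reaction energy of 9.6 kcal/mol in electronic energy between the minima at the two ends of the path at ωB97M-V/def2-TZVP//B3LYP-D3(BJ)/def2-SVP in the gas phase.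

That leaves the three items on which the forecaster committed itself. On the barrier: the blind forecast of 45.0 kcal/mol for the barrier in electronic energy above the minimum at the reactant end of the path at ωB97M-V/def2-TZVP//B3LYP-D3(BJ)/def2-SVP in the gas phase came out 2.0 kcal/mol too high, which counts as a hit. On the length of the new bond: the blind forecast of 2.10 Å for C9-C7 at the transition state came out 0.08 Å too short, which counts as a hit. On the place of the saddle point along the path: the blind forecast that the transition state would be late does not hold: this is a central transition state.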